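`C[N:6]=[O:3].O=[C:8](O)[NH2:9]`

Let us start with the bonds. N6-N9 forms and C8-O3 forms, while C8-N9 breaks; N6-O3, drawn double in the nitroso compound, drops to a single bond. We have two molecules on the board, `C[N:6]=[O:3]` and `O=[C:8](O)[NH2:9]`, and the product is `C[N:6]([O:3][C:8](=O)O)[NH2:9]`. Reading the drawings, the amino group leaves its carbon C8 and ends on N6, and the carboxyl carbon C8 ends on O3. At the saddle point the reacting atoms N6, O3, C8 and N9 form a ring of four atoms.

The saddle point and the minima on both sides were optimised at B3LYP-D3(BJ)/def2-SVP in the gas phase, and the other levels are single points on those structures. That leaves us with questions. How high is the barrier for this exchange? What does the dispersion term do to it? What does a change of level on these same structures do to it?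

Before any energy goes on the board, we fix our convention: what follows is electronic energy at B3LYP-D3(BJ)/def2-SVP in the gas phase wherever nothing else is named, with each barrier counted from the separated molecules.

We take the shifts before the barriers, beginning with the dispersion term. In the calculation, at B3LYP-D3(BJ)/def2-SVP, in electronic energy, the D3(BJ) dispersion term lowers the barrier, counted from the separated molecules, by 4.5 kcal/mol. Next we turn to the other single-point level, where, set against B3LYP-D3(BJ)/def2-SVP, M06-2X/def2-TZVP//B3LYP-D3(BJ)/def2-SVP raises the barrier, counted from the separated molecules, by 3.3 kcal/mol, both in electronic energy in the gas phase.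

Now the barriers themselves, written side by side in one line under the four-membered ring: keeping the structures of the saddle point and of the minima on both sides as B3LYP-D3(BJ)/def2-SVP gave them, the barrier in electronic energy above the separated molecules in the gas phase is 50.7 kcal/mol at B3LYP-D3(BJ)/def2-SVP, 55.2 kcal/mol at B3LYP/def2-SVP and 54.0 kcal/mol at M06-2X/def2-TZVP.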